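The step as drawn: `Cc1ccc(/[CH:4]=[S+:9]/[O-:8])cc1.FC(F)(F)[C:6]#[CH:7]>>Cc1ccc([C@@H:4]2[S:9][O:8][C:6](C(F)(F)F)=[CH:7]2)cc1`. The forecaster pictured a dipole that would use C4 and O8 as its termini, with S9 at the centre. As drawn, from left to right, this step is a 1,3-dipolar cycloaddition of a sulfine (a thiocarbonyl oxide) to an alkyne. Partner A is `Cc1ccc(/[CH:4]=[S+:9]/[O-:8])cc1`, which bears C4, O8 and S9, and partner B is `[CH:7]#[C:6]C(F)(F)F`, which bears C6 and C7. In partner A, C4 carries the aryl ring and is doubly bonded to S9, and S9 bears O8. In partner B, C6 carries the trifluoromethyl group and C7 carries the hydrogen, with a triple bond between them. Two bonds must form, C4-C7 and O8-C6, and a five-membered ring closes through C4, S9, O8, C6 and C7.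

What would decide how these two bonds share the work? The forecaster reasoned that the aryl group would make C4 the nucleophilic terminus. It reasoned that the carbon best suited to accept that nucleophile would be the terminal C7, because bonding there would put negative character on C6 beside the trifluoromethyl group. The forecaster expected C4-C7 to be the leading bond and noticeably shorter than O8-C6 at the transition state. It expected the oxygen to close onto the electron-poor C6 only afterwards. How high would the climb be? The forecaster judged partner A moderately reactive and partner B activated by its trifluoromethyl group. It guessed one figure for the barrier above the complex of the two partners. The forecaster expected a central transition state, because the ring would be only partly formed and one bond would clearly lag.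

Each of these claims needs a number. The height of the climb comes first, and that needs a convention. The level is ωB97M-V/def2-TZVP//B3LYP-D3(BJ)/def2-SVP in the gas phase and the energies are given in enthalpy, unless something else is named; a barrier is counted from the complex of the two partners. A first figure, on a different footing, is an 8.0 kcal/mol barrier in electronic energy above the separated molecules at B3LYP-D3(BJ)/def2-SVP in the gas phase. The figure to test comes next: an 18.7 kcal/mol barrier in enthalpy above the complex of the two partners at ωB97M-V/def2-TZVP//B3LYP-D3(BJ)/def2-SVP in the gas phase. The blind forecast of 19.0 kcal/mol for the barrier in enthalpy above the complex of the two partners at ωB97M-V/def2-TZVP//B3LYP-D3(BJ)/def2-SVP in the gas phase was 0.3 kcal/mol too high, which counts as a hit.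

What does distorting each partner cost at the saddle point? The electronic distortion energy of partner A at B3LYP-D3(BJ)/def2-SVP in the gas phase, 9.6 kcal/mol, and that of partner B, 9.8 kcal/mol, are about the same. What do the distorted partners give in return? The calculation has an electronic interaction energy of -11.3 kcal/mol between the two distorted partners at the transition state at B3LYP-D3(BJ)/def2-SVP in the gas phase. Does anything interrupt the way down? The path has a single stage. The account closes with a reaction energy in enthalpy between the minima at the two ends of the path at ωB97M-V/def2-TZVP//B3LYP-D3(BJ)/def2-SVP in the gas phase that comes to -51.1 kcal/mol.

Now the geometry of the saddle point: how far apart do the reacting atoms still stand? The optimised structure has C4-C7 at 2.25 Å at the transition state. The forecast of 2.15 Å for C4-C7 was 0.10 Å too short, which counts as a hit. For the other forming bond, the same structure has O8-C6 at 2.08 Å. The forecast of 2.50 Å for O8-C6 was 0.42 Å too long. The guess that C4-C7 would be noticeably shorter than O8-C6 at the transition state does not hold: O8-C6 is the shorter. How far have these atoms still to go? In the finished ring they reach C4-C7 at 1.51 Å at the product end of the path and O8-C6 at 1.35 Å.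

Lengths leave open how much bonding has changed, so a second measure is needed. The bond orders are of Wiberg's kind, in the IAO basis and the charges are IAO charges, at B3LYP-D3(BJ)/def2-SVP. The bond order of C4-C7 at the transition state, 0.32, and that of O8-C6, 0.30, are about the same. What of the bonds already present? The saddle point carries a C4-S9 bond order of 1.30 at the transition state, a C7-C6 bond order of 2.49 and an S9-O8 bond order of 1.15. Then the question of position along the path. C4-C7 has covered 31% of the way to its product bond order, and O8-C6 has covered 27% of the way to its product bond order. On average the two forming bonds stand at 29% of their change in bond order, with a synchronicity of 0.94 at the transition state. The blind forecast that the transition state would be central does not hold: this is an early transition state.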